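`C[C:1](=[CH2:2])[CH-:4][N+:5]#[C:3]c1ncco1`

On C3 of the reactant, `C[C:1](=[CH2:2])[CH-:4][N+:5]#[C:3]c1ncco1`, sits a five-membered ring with one oxygen and one nitrogen, joined through the ring carbon between those two atoms. C1, the neighbour of the terminal methylene carbon C2, bears a methyl group. The product is `C[C:1]1=[CH:4][N:5]=[C:3](c2ncco2)[CH2:2]1`.

As drawn, from left to right, this step is a 1,5-electrocyclisation of a C-vinyl nitrile ylide.

What is each molecule? The reactant is an open chain running C2, C1, C4, N5, C3. It carries formal charges, minus on C4 and plus on N5. C4 has one hydrogen, and N5 stands between C4 and C3. The product carries no formal charge. It is a five-membered ring of C1, C4, N5, C3 and C2, with nitrogen as its one heteroatom.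

Which bond is new? C3-C2 forms and closes the ring. It is the one new bond, and no connection of the reactant is gone.

What becomes of the multiple bonds? C1-C2 drops to a single bond, and C4-C1 rises to a double bond. The nitrogen-carbon triple bond of the reactant stands as a double bond in the product.

What sits at the two ends of the new bond? C3 carries the oxygen-containing ring and no hydrogen, and C2 carries two hydrogens.

The energies are electronic, in the gas phase; by reaction energy is meant the difference between the reactant and the product, each at its lowest located minimum; one set of geometries, optimised at B3LYP-D3(BJ)/def2-SVP, serves both levels. The reaction energy of this step is -43.2 kcal/mol at B3LYP-D3(BJ)/def2-SVP, -41.8 kcal/mol at B3LYP-D3(BJ)/def2-TZVP; the shift is +1.4 kcal/mol. Over 99 counted steps of this class, the same change of level shifts the reaction energy by +1.2 kcal/mol in the median, by +0.6 kcal/mol to +1.9 kcal/mol in eight of ten; this step, one of those counted, lies inside that span. Given a further step of the class, the class's rule gives that step's reaction energy at B3LYP-D3(BJ)/def2-TZVP as the one at B3LYP-D3(BJ)/def2-SVP plus 1.2 kcal/mol; 0.7 kcal/mol is the margin, that span's farthest reach from its median; the margin is on the shift between the two levels alone, not on how accurate either level is. For this step the rule yields -43.2 kcal/mol plus 1.2 kcal/mol, that is -42.0 kcal/mol; at B3LYP-D3(BJ)/def2-TZVP the calculation gives -41.8 kcal/mol, a gap of 0.2 kcal/mol, inside the margin. B3LYP-D3(BJ)/def2-TZVP puts this step's reaction energy too high: on the same geometries ωB97M-V/def2-TZVP gives -50.6 kcal/mol.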